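`OC[C@@H:2]([CH2:1][CH:9]=[CH2:4])[CH:8]=[CH2:7]`

Bonds to track: C4-C7 forms and C1-C2 breaks, and everything else hangs on those two. The reactant is `OC[C@@H:2]([CH2:1][CH:9]=[CH2:4])[CH:8]=[CH2:7]`, the product `OC/[CH:2]=[CH:8]\[CH2:7][CH2:4][CH:9]=[CH2:1]`.

Reading the reactant as drawn: C2 is the stereocentre, carrying the hydroxymethyl group, the allyl arm (C1, then C9, then the terminal C4) and the vinyl arm (C8, then the terminal C7). The two terminal methylene carbons, C4 and C7, are the ones that get joined. The single bond between C1 and C2 is the one given up. The double bonds move along: C4-C9 drops to a single bond and C8-C7 drops to a single bond, while C9-C1 rises to a double bond and C2-C8 rises to a double bond. In the product the hydroxymethyl group ends up on an alkene carbon, C2, and C1 is now a terminal methylene. Counts of double bonds are unchanged from side to side as drawn: two before, two after.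

At the saddle point the reacting atoms C1, C2, C8, C7, C4 and C9 make a ring of six atoms, and the calculation has it as a boat.

Questions for myself. How high is the barrier for this boat saddle point? How far does that number differ when the same stationary points are re-evaluated at the other levels? What does the reaction energy come to, given that one carbon-carbon single bond is traded for another?

Convention for what comes next: the level is B3LYP-D3(BJ)/def2-SVP in the gas phase and the energies are given in electronic energy, unless something else is named; a barrier is counted from the reactant at its lowest located minimum.

Start with the geometry's own level, where the optimised structures yield a barrier of 41.2 kcal/mol in electronic energy above the reactant at its lowest located minimum at B3LYP-D3(BJ)/def2-SVP in the gas phase. For the two sides of the reaction I get a reaction energy in electronic energy between the separate, relaxed molecules of the two sides at B3LYP-D3(BJ)/def2-SVP in the gas phase that comes to 0.7 kcal/mol.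

Next, same functional name, other basis set, as a single point. The result there is a barrier of 41.7 kcal/mol in electronic energy above the reactant at its lowest located minimum at B3LYP-D3(BJ)/6-31G(d)//B3LYP-D3(BJ)/def2-SVP in the gas phase. As for the shift, in electronic energy in the gas phase, the change from B3LYP-D3(BJ)/def2-SVP to B3LYP-D3(BJ)/6-31G(d)//B3LYP-D3(BJ)/def2-SVP moves the barrier, counted from the reactant at its lowest located minimum, by 0.5 kcal/mol, which counts as about the same. Product against reactant shows a reaction energy in electronic energy between the separate, relaxed molecules of the two sides at B3LYP-D3(BJ)/6-31G(d)//B3LYP-D3(BJ)/def2-SVP in the gas phase that comes to 0.6 kcal/mol.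

Then the third level. The single points put the saddle point at a barrier of 47.4 kcal/mol in electronic energy above the reactant at its lowest located minimum at M06-2X/6-31G(d)//B3LYP-D3(BJ)/def2-SVP in the gas phase. Against the geometry's own level, in electronic energy in the gas phase, the change from B3LYP-D3(BJ)/def2-SVP to M06-2X/6-31G(d)//B3LYP-D3(BJ)/def2-SVP raises the barrier, counted from the reactant at its lowest located minimum, by 6.2 kcal/mol. The two minima stand apart by a reaction energy in electronic energy between the separate, relaxed molecules of the two sides at M06-2X/6-31G(d)//B3LYP-D3(BJ)/def2-SVP in the gas phase that comes to 1.3 kcal/mol.

Finally the fourth level. Here the computed value is a barrier of 49.3 kcal/mol in electronic energy above the reactant at its lowest located minimum at ωB97X-D/def2-SVP//B3LYP-D3(BJ)/def2-SVP in the gas phase. For the two minima it is a reaction energy in electronic energy between the separate, relaxed molecules of the two sides at ωB97X-D/def2-SVP//B3LYP-D3(BJ)/def2-SVP in the gas phase that comes to 0.8 kcal/mol. Note for later on the shift: in electronic energy in the gas phase, the change from B3LYP-D3(BJ)/def2-SVP to ωB97X-D/def2-SVP//B3LYP-D3(BJ)/def2-SVP raises the barrier, counted from the reactant at its lowest located minimum, by 8.1 kcal/mol.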